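What has to be known at the outset is simply what stands at the reactant end of the path, where each atom still has the bonds of the drawn partners. The step as drawn is `CC(C)/[CH:4]=[S+:2]/[O-:5].NC(=O)[CH:3]=[CH2:6]>>CC(C)[C@H:4]1[S:2][O:5][CH2:6][C@H:3]1C(N)=O`.

As drawn, from left to right, this step is a 1,3-dipolar cycloaddition of a sulfine (a thiocarbonyl oxide) to an alkene.

Read the left partner with care. C4 carries an isopropyl group and one hydrogen, and it is double-bonded to S2. S2 bears a formal positive charge, and O5, bonded to S2, bears a formal negative charge. In the right partner, C3 and C6 share a double bond; C3 holds the amide group, and C6 is a methylene end.

Which bonds must change? Compare the two sides atom by atom. The product joins C4 to C3 and O5 to C6, so two new bonds form. C4-S2 drops to a single bond, and C3-C6 drops to a single bond. S2-O5 is drawn as a single bond on both sides, and the formal charges are gone from the product. The drawn product is a ring of five members, running C4, S2, O5, C6, C3.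

That much the drawing settles, and a sceptic stops there and lists what it leaves open. Where along the stretch of bond change does the transition state lie, and how high is it? Do C4-C3 and O5-C6 change together or one after the other? Does the path pause at an intermediate anywhere? What energy separates its two ends?

Any number needs its terms defined. The level is B3LYP-D3(BJ)/def2-SVP in the gas phase and the energies are given in electronic energy, unless something else is named; a barrier is counted from the complex of the two partners. Bond orders are Wiberg bond orders in the IAO basis.

Start with the two gaps that the new bonds have to span, C4-C3 and O5-C6, and with the energy: at 2% of the stretch of the path in which the bonds change the electronic energy at B3LYP-D3(BJ)/def2-SVP in the gas phase is 5.1 kcal/mol above the complex of the two partners, with C4-C3 at 2.79 Å (bond order 0.04), O5-C6 at 2.56 Å (0.07).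

The next thing to inspect is the saddle point. On this path the transition state is endo, with the amide carbonyl group s-trans to the C3-C6 double bond, and its reacting atoms form a ring of five atoms. Where does it stand? The transition state comes at 51% of the stretch of the path in which the bonds change. The same two gaps need reading again at that structure: at 51% of the stretch of the path in which the bonds change the electronic energy at B3LYP-D3(BJ)/def2-SVP in the gas phase is 14.7 kcal/mol above the complex of the two partners, with C4-C3 at 2.30 Å (bond order 0.33), O5-C6 at 2.03 Å (0.40).

How high is this saddle point, and does the answer survive a change of method? The calculation places it at a 14.7 kcal/mol barrier in electronic energy above the complex of the two partners at B3LYP-D3(BJ)/def2-SVP in the gas phase. Beside it stands a 22.3 kcal/mol barrier in electronic energy above the complex of the two partners at ωB97M-V/def2-TZVP//B3LYP-D3(BJ)/def2-SVP in the gas phase.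

How far have the bond changes come at this saddle point? Judged by how far the bond changes have come, the transition state is early.

Do the two new bonds keep pace with each other? C4-C3 reaches half of its change at 61% of the stretch of the path in which the bonds change, and O5-C6 reaches half of its change at 57% of that stretch.

Is there a resting place on the way? The path has a single stage.

One more look at the two new bonds and the energy is needed, now beyond the saddle point: at 99% of the stretch of the path in which the bonds change the electronic energy at B3LYP-D3(BJ)/def2-SVP in the gas phase is 20.8 kcal/mol below the complex of the two partners, with C4-C3 at 1.74 Å (bond order 0.90), O5-C6 at 1.48 Å (0.93). The point at 99% of that stretch is not the path's end: its energy stands 9.5 kcal/mol above the minimum at the product end of the path. Over the whole path the calculation finds a -30.3 kcal/mol reaction energy in electronic energy between the minima at the two ends of the path at B3LYP-D3(BJ)/def2-SVP in the gas phase. Oxidised sulfur needs a larger basis than def2-SVP. B3LYP-D3(BJ)/def2-SVP puts this step's reaction energy too low: on the same geometries ωB97M-V/def2-TZVP gives -25.0 kcal/mol.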